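`COc1ccc(/[C:3](=[N:1]\C)[N:6]=[N+:4]=[N-:2])cc1>>COc1ccc(-[c:3]2[n:1](C)[n:2][n:4][n:6]2)cc1`

`CC(C)(C)/[C:3](=[N:1]\C)[N:6]=[N+:4]=[N-:2]>>CC(C)(C)[c:3]1[n:1](C)[n:2][n:4][n:6]1`

Each of the two reactions drawn here, read from left to right, is an azide-tetrazole ring closure.

The 4-methoxyphenyl member and the tert-butyl member differ at one position alone, the group on C3: a benzene ring with a methoxy group para to its point of attachment in the 4-methoxyphenyl member, a carbon bearing three methyl groups in the tert-butyl member. The rest of the two reactants is common to both. C3 carries a double bond to N1, and N1 carries a methyl group. C3 also carries the azide chain, bonded through N6 and running on through N4 to the terminal N2. In both reactions N1 bonds to N2, and N1-N2 is the bond that forms; the drawing marks no bond as broken. N1-C3 and N4-N6 each drop to a single bond, and C3-N6 rises to a double bond. The varied group stands on C3, an atom that gains no new bond and lies next to N1, one end of the bond that forms. Each product is a tetrazole, a five-membered ring of four nitrogen atoms and one carbon atom. The ring carbon holds the varied group, and the neighbouring ring nitrogen holds the methyl group.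

Both levels use one set of geometries, optimised at B3LYP-D3(BJ)/def2-SVP; both members' barriers are counted from the reactant at its lowest located minimum; two barriers that lie 1.0 kcal/mol or less apart count as too close to call; electronic energy and the gas phase apply to every barrier here.

At M06-2X/def2-TZVP one finds a barrier of 16.6 kcal/mol for the 4-methoxyphenyl member and of 15.0 kcal/mol for the tert-butyl member: the two lie 1.6 kcal/mol apart, and the tert-butyl member has the lower barrier.

For the 4-methoxyphenyl member the barrier at ωB97M-V/def2-TZVP is 13.7 kcal/mol, for the tert-butyl member it is 12.3 kcal/mol, a gap of 1.4 kcal/mol with the tert-butyl member as the lower.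

The 4-methoxyphenyl member's barrier moves by -2.9 kcal/mol from M06-2X/def2-TZVP to ωB97M-V/def2-TZVP, the tert-butyl member's by -2.7 kcal/mol; the tert-butyl member's barrier less the 4-methoxyphenyl member's makes a gap of -1.6 kcal/mol before the change and of -1.4 kcal/mol after, a move of 0.2 kcal/mol.

With 424 pairs of 368 reactions of this class counted, a single barrier moves by a median of 3.5 kcal/mol, the gap of a pair by a median of 0.1 kcal/mol, signs left aside; eight of ten gaps stay within 0.1 kcal/mol; counted over the 58 pairs whose gap is called at M06-2X/def2-TZVP: the same order at ωB97M-V/def2-TZVP in 51, the other order in none, too close to call in 7; the count takes in this pair too.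

When a further pair of the class is taken up, carry the gap over from M06-2X/def2-TZVP to ωB97M-V/def2-TZVP unchanged and allow 0.1 kcal/mol, which covers eight cases of ten; against a gap's 0.1 kcal/mol, a barrier's own median move is 3.5 kcal/mol: twice as much or more; the 0.1 kcal/mol comes from the spread of the gaps' moves and says nothing of the error of either level.

Worked on this pair: a move of 0.2 kcal/mol, beyond the allowance of 0.1 kcal/mol; the order of the two holds, with the tert-butyl member the lower at M06-2X/def2-TZVP as at ωB97M-V/def2-TZVP.

How often such an estimate holds was counted on some computed cases of the class; for further cases it may hold less often.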